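Start at the reactant end of the path, with the anion `O=C([O-])CC(=O)C1CCC1` and the whole step drawn out: `C1CC([C:2]([CH2:4][C:9](=[O:5])[O-:8])=[O:1])C1>>[O:5]=[C:9]=[O:8].C1CC([C:2](=[CH2:4])[O-:1])C1`. As drawn, from left to right, this step is a loss of carbon dioxide from a beta-keto carboxylate.

Read the left side atom by atom. The anion holds a ring of four carbons. One ring carbon carries the ketone carbon C2, and O1 is the carbonyl oxygen on C2. C2 is joined to the methylene carbon C4. C4 is joined to the carboxylate carbon C9, which holds O5 and O8. The formal negative charge is drawn on O8.

The right side has two species. One is carbon dioxide, `[O:5]=[C:9]=[O:8]`, built from C9, O5 and O8. The other is `[CH2:4]=[C:2]([O-:1])C1CCC1`, which keeps the ring of the anion and has its negative charge drawn on O1.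

Now compare the two sides. One bond breaks, C9-C4, and no bond forms, so one anion becomes two separate species. C4-C2 rises to a double bond. C2-O1 drops to a single bond. O8-C9 rises to a double bond. O5-C9 is drawn double on both sides. The drawn charge stands on O8 on the left and on O1 on the right.

To put numbers on this step, note that energies are given in electronic energy at B3LYP-D3(BJ)/ma-def2-SVP (with p functions on hydrogen) in a conductor-like polarizable continuum model of water and a barrier is counted from the minimum at the reactant end of the path, unless something else is named; the geometries were optimised in that medium too. By bond order is meant the Wiberg bond order in the IAO basis.

The bond to watch is C9-C4, the link between the methylene carbon and the carboxylate carbon. At 25% of the stretch of the path in which the bonds change, the electronic energy at B3LYP-D3(BJ)/ma-def2-SVP (with p functions on hydrogen) in a conductor-like polarizable continuum model of water is 11.6 kcal/mol above the minimum at the reactant end of the path, with C9-C4 at 1.90 Å (bond order 0.67).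

Where along the stretch does C9-C4 reach the middle of its change? C9-C4 is half changed at 47% of the stretch of the path in which the bonds change.

Where does the transition state lie? The transition state comes at 83% of that stretch.

C9 and C4 are again the atoms to look at there: at 83% of the stretch of the path in which the bonds change, the electronic energy at B3LYP-D3(BJ)/ma-def2-SVP (with p functions on hydrogen) in a conductor-like polarizable continuum model of water is 25.2 kcal/mol above the minimum at the reactant end of the path, with C9-C4 at 2.58 Å (bond order 0.13).

For the whole step, the calculation gives a reaction energy of 24.2 kcal/mol in electronic energy between the minima at the two ends of the path at B3LYP-D3(BJ)/ma-def2-SVP (with p functions on hydrogen) in a conductor-like polarizable continuum model of water.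

How high is the climb that a chemist has to pay for? The step has a barrier of 25.2 kcal/mol in electronic energy above the minimum at the reactant end of the path at B3LYP-D3(BJ)/ma-def2-SVP (with p functions on hydrogen) in a conductor-like polarizable continuum model of water. Beside it stands a barrier of 24.3 kcal/mol in electronic energy above the minimum at the reactant end of the path at ωB97M-V/def2-TZVP//B3LYP-D3(BJ)/ma-def2-SVP (with p functions on hydrogen) in a conductor-like polarizable continuum model of water.

The path runs in one stage.

How far has C9-C4 changed at the transition state? At the transition state the breaking bond stands at 87% of its change in bond order; under 40% counts as early and over 60% as late, so it is late; the per cent of the stretch measures something else, the place on the way.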